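Groups on the reacting atoms, straight off the drawing: `Cl/[CH:9]=[CH:8]/COC/[CH:6]=[CH:2]/[CH:5]=[CH2:1]>>Cl[C@H:9]1[CH2:1][CH:5]=[CH:2][C@@H:6]2COC[C@@H:8]21`. The step drawn here, read from left to right, is an intramolecular Diels-Alder reaction. C9 carries the chlorine and one hydrogen. Its double-bond partner C8 carries one hydrogen and a methylene bound to the ether oxygen. On the other side of that oxygen a second methylene links to C6, which also carries one hydrogen. C6 is one end of the diene, which runs C6, C2, C5, C1; the other end, C1, is a bare methylene end with no substituent. The reactant is one open chain, with the diene and the chlorine-bearing double bond joined through a tether of three atoms, methylene, oxygen, methylene. Both C2-C6 and C9-C8 are drawn trans. The product is a bicyclic ether. Its six-membered carbon ring holds C1, C5, C2, C6, C8 and C9, and it shares C6-C8 with a five-membered ring that holds the oxygen and the two methylenes. On the product side, C1-C9 and C6-C8 are the new bonds. No bond breaks as drawn. C1-C5, C2-C6 and C9-C8 each drop to a single bond, and C5-C2 rises to a double bond. C9, C6 and C8 are drawn as stereocentres in the product. All energies are electronic energies in the gas phase; by reaction energy is meant the difference between the reactant and the product, each at its lowest located minimum; the geometries come from B3LYP-D3(BJ)/def2-SVP and stay the same at both levels. For this step the calculation gives a reaction energy of -39.6 kcal/mol at B3LYP-D3(BJ)/def2-SVP and of -43.0 kcal/mol at ωB97M-V/def2-TZVP: the reaction energy shifts by -3.4 kcal/mol. In this class, with 360 steps counted, the shift has its median at -3.7 kcal/mol; -4.9 kcal/mol to -2.0 kcal/mol holds eight of ten; among those counted, this step lies inside that span. For a further step of this class, the estimate of the reaction energy at ωB97M-V/def2-TZVP is the value at B3LYP-D3(BJ)/def2-SVP less 3.7 kcal/mol; the margin is 1.7 kcal/mol (how far the span above reaches from its median); the margin tells how well the one level can stand in for the other in this class, not how accurate either is. For this step the rule yields -39.6 kcal/mol less 3.7 kcal/mol, that is -43.3 kcal/mol; the value computed at ωB97M-V/def2-TZVP is -43.0 kcal/mol; the difference, 0.3 kcal/mol, is inside the margin.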